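Question: for the cycloaddition `CC/[CH:3]=[N+:6](/C)[O-:1].C[C:4]([N+](=O)[O-])=[CH2:2]>>CC[C@@H:3]1[N:6](C)[O:1][CH2:2][C@:4]1(C)[N+](=O)[O-]`, how high is the barrier, and how far does the number differ from one level of theory to another?

Answer: the bonds change within a ring of five reacting atoms at the saddle point, made up of O1, N6, C3, C4 and C2, and the shape of this transition state is exo. The first partner, `CC/[CH:3]=[N+:6](/C)[O-:1]`, brings three of these atoms: O1 with a formal negative charge, N6 with a formal positive charge, and C3. The second partner, `C[C:4]([N+](=O)[O-])=[CH2:2]`, brings C4, which bears a methyl group and a nitro group, and the methylene end C2. Two new bonds form, C3-C4 and O1-C2. C3-N6 drops to a single bond, and C4-C2 drops to a single bond as well. The product `CC[C@@H:3]1[N:6](C)[O:1][CH2:2][C@:4]1(C)[N+](=O)[O-]` is a saturated heterocycle in which C3 carries the ethyl group and C4 keeps its methyl and nitro groups.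

The convention comes before any energy: unless something else is named, an energy here is an electronic energy at B3LYP-D3(BJ)/def2-SVP in the gas phase, and a barrier is counted from the separated molecules. All geometries, the saddle point and the minima on both sides, were optimised there; every other level is a single point on those geometries.

How high is the barrier at the level of the geometries? The calculation finds a 5.6 kcal/mol barrier in electronic energy above the separated molecules at B3LYP-D3(BJ)/def2-SVP in the gas phase. The step ends with a reaction energy in electronic energy between the separate, relaxed molecules of the two sides at B3LYP-D3(BJ)/def2-SVP in the gas phase that comes to -26.9 kcal/mol.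

What remains when the dispersion term is left out? The result is a 15.1 kcal/mol barrier in electronic energy above the separated molecules at B3LYP/def2-SVP//B3LYP-D3(BJ)/def2-SVP in the gas phase. As for that term, at B3LYP-D3(BJ)/def2-SVP, in electronic energy, the D3(BJ) dispersion term lowers the barrier, counted from the separated molecules, by 9.6 kcal/mol.

What do the other levels give? Next stands a 5.5 kcal/mol barrier in electronic energy above the separated molecules at M06-2X/6-31G(d)//B3LYP-D3(BJ)/def2-SVP in the gas phase. Here going from B3LYP-D3(BJ)/def2-SVP to M06-2X/6-31G(d)//B3LYP-D3(BJ)/def2-SVP, in electronic energy in the gas phase, moves the barrier, counted from the separated molecules, by 0.1 kcal/mol, which counts as about the same. Then comes a 7.6 kcal/mol barrier in electronic energy above the separated molecules at ωB97X-D/def2-SVP//B3LYP-D3(BJ)/def2-SVP in the gas phase, and going from B3LYP-D3(BJ)/def2-SVP to ωB97X-D/def2-SVP//B3LYP-D3(BJ)/def2-SVP, in electronic energy in the gas phase, raises the barrier, counted from the separated molecules, by 2.0 kcal/mol. With the other basis set, on the same geometries, there is a 13.3 kcal/mol barrier in electronic energy above the separated molecules at ωB97X-D/def2-TZVP//B3LYP-D3(BJ)/def2-SVP in the gas phase, and going from B3LYP-D3(BJ)/def2-SVP to ωB97X-D/def2-TZVP//B3LYP-D3(BJ)/def2-SVP, in electronic energy in the gas phase, raises the barrier, counted from the separated molecules, by 7.7 kcal/mol. The remaining level supplies a 9.4 kcal/mol barrier in electronic energy above the separated molecules at PBE0-D3(BJ)/def2-TZVP//B3LYP-D3(BJ)/def2-SVP in the gas phase. For it, going from B3LYP-D3(BJ)/def2-SVP to PBE0-D3(BJ)/def2-TZVP//B3LYP-D3(BJ)/def2-SVP, in electronic energy in the gas phase, raises the barrier, counted from the separated molecules, by 3.8 kcal/mol.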